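For the step `c1cc2c(ncn2[C@@H:8]2[CH:6]=[C:3]([C@@H](C)O)[C@H]([C@H]2O)O)c(N)n1.c1ccc2C(=O)[N:7]([O:2])C(c2c1)=O>>c1(nccc2c1ncn2[C:8]1[CH:6]=[C:3]([C@H](O)C)[C@@H](O)[C@H]1O)N.[N:7]1([OH:2])C(c2ccccc2C1=O)=O`, what do the forming and breaking bonds look like at the saddle point, and how high is the barrier?

The substrate is built on a five-membered carbon ring. In that ring, C8 carries H8 and a nitrogen of the fused two-ring amino heterocycle, and it is bonded to C6 and to a ring carbon bearing a hydroxyl group. C6 is doubly bonded to C3, and C3 carries the hydroxyethyl side chain. In the phthalimide oxyl, O2 sits on N7, and N7 stands between the two carbonyl groups.

As drawn, the H8-O2 bond forms and C8-H8 breaks. Read left to right, the step is a hydrogen atom transfer to the phthalimide N-oxyl radical.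

The bond to be broken has C8-H8 measuring 1.09 Å at the path's start, and the bond to be made has H8-O2 measuring 0.98 Å at the product end. What do these two look like at the transition state? There the calculation returns H8-O2 measuring 1.29 Å and C8-H8 at 1.27 Å at the saddle point.

C8 is bonded to C6, and O2 to N7. Do the bonds next to the moving hydrogen change as well? The ring bond next to C8 has C6-C8 at 1.50 Å at the path's reactant end, a C6-C8 distance of 1.47 Å in the transition structure and a C6-C8 distance of 1.40 Å in the path's last minimum. The ring double bond has C3-C6 at 1.33 Å in the path's first minimum, a C3-C6 distance of 1.34 Å at the transition state and a C3-C6 distance of 1.37 Å at the path's product end. On the other partner, the bond from nitrogen to oxygen has an N7-O2 distance of 1.25 Å at the start of the path, an N7-O2 distance of 1.32 Å at the saddle and an N7-O2 distance of 1.36 Å at the path's product end.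

How high is the barrier? For the climb, barriers count from the complex of both partners, as gas-phase electronic energy. The source of both energies and geometries is OrbMol v2 (a neural network potential). The potential approximates ωB97M-V/def2-TZVPD. A small network trained on similar steps at the potential's target DFT level corrected each electronic energy. The step has a 17.4 kcal/mol barrier. Only one starting arrangement and conformer of the partners was followed.

Where does the step end? The calculation shows a -7.5 kcal/mol reaction energy between the minima at either end, with the products together as one complex. Zero-point energy is left out of the electronic energies, while a hydrogen moves in this step. A hydrogen bond that is not drawn joins the former H8 to a hydroxyl oxygen (two bonds from C8) at the end. The drawing leaves out a hydrogen bond from a hydroxyl hydrogen that stays on its atom to a carbonyl oxygen (two bonds from N7), present at the transition state and at the end. Not drawn is a hydrogen bond at the start, from a hydroxyl hydrogen of the substrate that stays on its atom to O2.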